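A: `CC[O:11][C@H:9](C=O)[CH3:8]>>CC[O+:11]=[C:9]=C[O-].[CH4:8]` and `C=[C:10](C)[C:6](=[O:4])/[C:3](C)=N\O>>[O+:4]#[C-:6].C=[C:10](C)/[C:3](C)=N\O`: two fragmentations to put next to each other. I propose to start with the first reaction, the one that ends in methane.

B: Name the groups on C9 for me.

A: The molecule that goes in is `CC[O:11][C@H:9](C=O)[CH3:8]`, an aldehyde with an ether oxygen next to the formyl group. C9 is a stereocentre with four different neighbours: the ethoxy oxygen O11, the formyl carbon, the hydrogen H9 and the methyl carbon C8. Nothing else goes in; it is one molecule by itself.

B: Then H9 and C8 both sit on C9 at the start. Which bonds change?

A: Two bonds break and one forms. C9-H9 breaks, C9-C8 breaks, and C8-H9 forms. H9 passes from C9 to the methyl carbon beside it, and the methyl group departs with it: `[CH4:8]`, methane. At the saddle point C9, H9 and C8 form a ring of three, and O11 stands outside it.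

B: O11 is left on a carbon that has given up two neighbours.

A: Yes, and the drawing shows what becomes of it. O11-C9 rises to a double bond. In `CC[O+:11]=[C:9]=C[O-]` C9 is double-bonded on both sides, to O11 and to the former formyl carbon. O11 carries a formal positive charge, and the oxygen that was the aldehyde's carbonyl oxygen carries a formal negative one at the end of a single bond. The ethyl group is untouched.

B: C8 and H9 depart as methane, then.

A: Each barrier is counted from the minimum at the reactant end of the path; all stand at ωB97M-V/def2-TZVP on geometries from B3LYP-D3(BJ)/def2-SVP in the gas phase. Zero-point and thermal terms come from a frequency calculation at B3LYP-D3(BJ)/def2-SVP, at 298.15 K. From electronic energy to free energy, the first reaction's barrier in kcal/mol reads 79.7 (electronic energy), 75.3 (zero-point energy added), 75.5 (enthalpy), 75.2 (free energy, harmonic, 1 atm), 75.1 (free energy, low modes after Grimme, 1 M).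

B: Now the second reaction. Describe the groups around C6.

A: What goes in is `C=[C:10](C)[C:6](=[O:4])/[C:3](C)=N\O`, again one molecule. C6 is a ketone carbon, double-bonded to O4. On one side it holds C10, the inner carbon of an isopropenyl group, which also bears a methyl group and a terminal methylene. On the other side it holds C3, the carbon of an oxime, which bears a methyl group and is double-bonded to a nitrogen with a hydroxyl group.

B: C6 bridges C10 and C3, then.

A: And the bridge is cut out. C6-C3 breaks, C6-C10 breaks, and C3-C10 forms. The three carbons C3, C6 and C10 form the ring of three at the saddle point, with O4 outside it. C6 departs with O4: `[O+:4]#[C-:6]`, carbon monoxide, in which the link between the two atoms is drawn triple, with a formal negative charge on C6 and a positive one on O4. What stays is `C=[C:10](C)/[C:3](C)=N\O`, where the isopropenyl carbon is joined directly to the oxime carbon. The methylene, both methyl groups and the nitrogen with its hydroxyl group are drawn the way they were.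

B: C3, C6 and C10 have carbon, oxygen or nitrogen neighbours throughout.

A: The second reaction's barrier in kcal/mol: electronic energy 79.7; with zero-point energy 76.5; enthalpy 76.8; free energy (harmonic, 1 atm) 76.5; free energy (low modes after Grimme, 1 M) 76.3.

B: Each time one molecule goes in, the ethoxy aldehyde or the oxime ketone.

A: Moving the standard state from 1 atm to 1 M leaves both free-energy barriers as they are: in each reaction one species goes in and one saddle point comes out. What is left of the last step once the standard state is set aside, -0.1 in the first reaction and -0.2 kcal/mol in the second, is the low modes' treatment after Grimme.

B: Compare the two drawings, group by group.

A: Alike: each starts from a single molecule with a carbonyl group, each expels a molecule of one carbon, and each passes a ring of three at the saddle point with one changing bond from a ring carbon to an oxygen outside the ring. Unalike: in the first reaction the carbonyl carbon stays in the fragment with the ethoxy group and the atom that moves is a hydrogen; in the second reaction the carbonyl group itself departs and the ring is all carbon. The product that keeps the ethoxy group is drawn with formal charges on its two oxygens, while the oxime product is drawn with none. Side by side, in the first reaction a hydrogen is among the atoms whose bonds form or break, in the second reaction none is; both start from one molecule and end as more than one.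

B: Take the hop of H9 from C9 to C8 by itself.

A: For the ethoxy aldehyde that gives off methane, the first reaction's zero-point step, -4.4 kcal/mol, lies between the first and the last tenth of the 830 reactions from one molecule, where a hydrogen goes from carbon to carbon: median -3.7, first and last tenth -5.2 and -2.7 kcal/mol. Turning to the oxime ketone that gives off carbon monoxide, among the 665 reactions from one molecule with no hydrogen among the atoms whose bonds form or break, whose changing bonds close a ring of three, the zero-point step has a median of -1.8 and its first and last tenth at -2.6 and -1.0 kcal/mol: the second reaction's, -3.2 kcal/mol, lies below the first.

B: Now the hydrogen shift next to the extrusion of the carbonyl group.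

A: Methane on one side, carbon monoxide on the other: with zero-point energy the first reaction's barrier changes by -4.4 and the second reaction's by -3.2 kcal/mol: the lower step, by 1.2 kcal/mol, is the first reaction's.

B: Count the bonds to hydrogen in each starting molecule.

A: The ethoxy aldehyde has ten: five in the ethyl group, three in the methyl group, one on the formyl carbon and one on the stereocentre. The oxime ketone has nine: two in the methylene, three in each methyl group and one in the hydroxyl group. In the calculation, above 2,500 cm-1 the first reaction has ten modes in the reactant and nine at the saddle point, the second nine and nine; in both the first count equals the number of bonds to hydrogen atoms; the first reaction has one such mode fewer at its saddle point and one bond to hydrogen that breaks, C9-H9; the second reaction has none fewer and none that breaks.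

B: Tie C9-H9 to the count.

A: C9-H9 breaks on the way to methane. The calculation finds that the modes above 2,500 cm-1 move the first reaction's barrier by -3.8 and the second's by 0.0 kcal/mol: the first reaction's part is the lower by 3.8 kcal/mol; all other modes together move the first's by -0.6 and the second's by -3.2 kcal/mol.

B: Place the pair, hydrogen shift against departure of the carbonyl group.

A: Our pair has a hydrogen shift on one side and an all-carbon ring on the other, and as in 78 of 100 pairs of this kind, the reaction with a hydrogen among the atoms whose bonds form or break has the lower zero-point step. The modes above 2,500 cm-1 are the stretches of the bonds to hydrogen; in the first reaction the hydrogen whose bond breaks has no such stretch at the saddle point, and that stretch's zero-point energy comes off the barrier.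

B: Back to the formyl group that stays and the ketone group that leaves, each fragmentation whole.

A: From starting molecule to saddle point, in electronic energy the two barriers lie within 1.0 kcal/mol of each other; in free energy (low modes after Grimme, 1 M) the second reaction's is the higher by 1.2 kcal/mol.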